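We begin with the groups on the board. On the left, `C[N:2]=[C:5]=[N:4]C` has C5 between N2 and N4, and a methyl group sits on each nitrogen. Beside it, `COc1cccc([C:10](=[O:3])[OH:6])c1` has O3 and O6 on C10, H6 on O6, and a ring on C10 that carries a methoxy group at its meta position. The partner in the other member, `N#Cc1cccc(C(=O)O)c1`, carries a cyano group at that position of the ring. Nothing else differs. With the labels in place, the step reads `C[N:2]=[C:5]=[N:4]C.COc1cccc([C:10](=[O:3])[OH:6])c1>>COc1cccc([C:10]([O:3]/[C:5]([NH:2]C)=[N:4]\C)=[O:6])c1`. We see N2-H6 and C5-O3 form, while O6-H6 breaks. N2-C5 and O3-C10 each drop to a single bond, and C10-O6 rises to a double bond. The ring is joined to C10, and C10 is bonded to O3 and O6. So the changed group sits away from the reacting atoms.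

What would one expect from these structures? The forecaster reasoned that a meta group acts through inductive and field effects. It pictured a transition state with partial negative charge on the carboxyl fragment as H6 moves to N2. The forecaster argued that a cyano group would stabilise that charge. The pull on O3 would work against the carbon-oxygen bond, but the forecaster judged that the proton transfer would dominate. A methoxy group should offer no comparable help, and the forecaster expected the 3-cyanophenyl member to have the lower barrier. The forecaster also guessed the size of the gap between the two members.

One convention for the board: unless something else is named, an energy here is an electronic energy at ωB97M-V/def2-TZVP on geometries from B3LYP-D3(BJ)/def2-SVP in the gas phase, and a barrier is counted from the separated molecules. The blind forecast that the 3-cyanophenyl member would have the lower barrier holds: the barrier in electronic energy above the separated molecules at ωB97M-V/def2-TZVP//B3LYP-D3(BJ)/def2-SVP in the gas phase for the 3-methoxyphenyl member, 6.4 kcal/mol, is higher than that for the 3-cyanophenyl member, 3.8 kcal/mol. On the size of the gap, the blind forecast of 1.5 kcal/mol for the gap by which the 3-cyanophenyl member would lie below the other, both barriers taken in electronic energy above the separated molecules at ωB97M-V/def2-TZVP//B3LYP-D3(BJ)/def2-SVP in the gas phase, came out 1.1 kcal/mol too small, which counts as a hit. In the calculation, the barrier in electronic energy above the separated molecules at ωB97M-V/def2-TZVP//B3LYP-D3(BJ)/def2-SVP in the gas phase of the 3-methoxyphenyl member lies 2.6 kcal/mol above that of the 3-cyanophenyl member.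

Now we look inside the two transition states. Bond orders are Wiberg bond orders in the IAO basis and charges are IAO charges, at B3LYP-D3(BJ)/def2-SVP. We take the carboxyl group's own bond, O6-H6, at the start. O6-H6 stands at 62% of its change in bond order at the transition state of the 3-methoxyphenyl member, and O6-H6 stands at 67% of its change in bond order at the transition state of the 3-cyanophenyl member.

Next we stay with the 3-methoxyphenyl member and set its three reacting bonds against one another. O6-H6 and N2-H6 are about equally far along at the transition state of the 3-methoxyphenyl member, and at the transition state of the 3-methoxyphenyl member, N2-H6 is further along than C5-O3. Also, at the transition state of the 3-methoxyphenyl member, O6-H6 is further along than C5-O3.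

We ask the same of the 3-cyanophenyl member. At the transition state of the 3-cyanophenyl member, O6-H6 and N2-H6 are about equally far along, and N2-H6 is further along than C5-O3 at the transition state of the 3-cyanophenyl member. Also, at the transition state of the 3-cyanophenyl member, C5-O3 is less advanced than O6-H6.

Along the path, the transition state is central in both members. Side by side, the two members are about the same in the share of its change in bond order that N2-H6 has made, the share of its change in bond order that C5-O3 has made, the charge on N2, the charge on C5, the charge on O3, the charge on O6 and the charge on H6, all at the transition state.

Now the far end of the step, where the product stands. The reaction energy in electronic energy between the separate, relaxed molecules of the two sides at ωB97M-V/def2-TZVP//B3LYP-D3(BJ)/def2-SVP in the gas phase for the 3-cyanophenyl member, -18.5 kcal/mol, and that for the 3-methoxyphenyl member, -19.0 kcal/mol, are about the same.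

Our board ends with a second pair of barriers: the barrier in electronic energy above the separated molecules at B3LYP-D3(BJ)/def2-SVP in the gas phase for the 3-cyanophenyl member, -1.7 kcal/mol, is lower than that for the 3-methoxyphenyl member, 0.6 kcal/mol.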